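Consider the intramolecular step `[H]/[N:6]=[N:8]/C[CH:9](C(C)C)[OH:5]>>CC(C)[C:9](C[NH:8][NH2:6])=[O:5]`, in which one molecule gives one molecule. How high is the barrier, and where between reactant and product does the transition state stand? What follows is electronic energy at B3LYP-D3/TZVP in the gas phase wherever nothing else is named, with each barrier counted from the reactant as the data set optimised it on its own. The energies are the RGD1 data set's own, at B3LYP-D3/TZVP; the set assigned the saddle point to this reaction with a trained classifier and reports no path followed from it at a DFT level; bond orders and charges are ours, at B3LYP-D3(BJ)/def2-SVP on the data set's geometries.

What does the reactant hold? The reactant `[H]/[N:6]=[N:8]/C[CH:9]([OH:5])C(C)C` has a nitrogen-nitrogen double bond, N6 to N8, and one methylene group separates N8 from the carbinol carbon C9. C9 bears the hydrogen H9, the hydroxyl oxygen O5 and an isopropyl group; O5 bears H5.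

What does the product hold? In `CC(C)[C:9](=[O:5])C[NH:8][NH2:6]` C9 is a carbonyl carbon, and both nitrogens carry an additional hydrogen. The former H9 now sits on N8 and the former H5 on N6.

Which bonds change, then? C9-H9 breaks and O5-H5 breaks. N8-H9 forms and N6-H5 forms. C9-O5 rises to a double bond, and N8-N6 drops to a single bond. Two hydrogens are handed from the alcohol unit to the diazene unit.

What shape does the transition state have? The reacting atoms C9, H9, N8, N6, H5 and O5 form a ring of six atoms, so both transfers appear in one saddle point.

How far has each hydrogen come at that saddle point? On the measures used, charges are IAO charges and bond orders are Wiberg bond orders in the IAO basis, at B3LYP-D3(BJ)/def2-SVP on the data set's geometries. For the hydrogen between oxygen and nitrogen, O5-H5 stands at 85% of its change in bond order at the transition state, and N6-H5 stands at 83% of its change in bond order. For the hydrogen between carbon and nitrogen, C9-H9 stands at 41% of its change in bond order, and N8-H9 stands at 34% of its change in bond order.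

How do the two transfers compare? At the transition state, O5-H5 is further along than C9-H9, and at the transition state, N6-H5 is further along than N8-H9. The distances the calculation gives are 1.58 Å for N8-H9 and 1.06 Å for N6-H5 and 1.30 Å for C9-H9 and 1.73 Å for O5-H5 at the transition state.

What of the two bonds in the skeleton? The calculation gives C9-O5 with a bond order of 1.35 and N8-N6 with a bond order of 1.39.

Where does the transition state stand overall? By the calculation, the four forming and breaking bonds have made 61% of their change in bond order on average, and this is a late transition state.

How high is the climb? The calculation gives a 51.0 kcal/mol barrier in electronic energy at B3LYP-D3/TZVP in the gas phase (above the reactant as the data set optimised it on its own).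

What is the balance between the two sides? The calculation gives a reaction energy of -7.2 kcal/mol in electronic energy at B3LYP-D3/TZVP in the gas phase (between the molecules of the two sides, each as the data set optimised it on its own).

And the way back? For the back reaction the calculation gives a reverse barrier of 58.1 kcal/mol in electronic energy at B3LYP-D3/TZVP in the gas phase (above the product as the data set optimised it on its own).

In short: a barrier of 51.0 kcal/mol in electronic energy at B3LYP-D3/TZVP in the gas phase (above the reactant as the data set optimised it on its own); a late transition state.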